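The forecaster could see the drawn structures, the list of bonds that change, the shape asked for and the level and medium of the calculation; it could see no energy, no length and no bond order. The reactant `Fc1cc(F)cc([C:8]([CH2:7][CH2:6][CH:5]=[CH2:1])=[CH2:2])c1` is a chain of six reacting carbon atoms with a double bond at each end. C8 bears the difluorophenyl ring, whose two fluorine atoms stand meta to the point of attachment. In the step, C1-C2 forms and C6-C7 breaks. C5-C6 rises to a double bond and C7-C8 rises to a double bond. C1-C5 drops to a single bond and C8-C2 drops to a single bond. The product `Fc1cc(F)cc([C:8](=[CH2:7])[CH2:2][CH2:1][CH:5]=[CH2:6])c1` is the same molecule as the reactant, with the labels permuted. At the saddle point the reacting atoms form a ring of six atoms in the boat shape.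

The forecaster reasoned that the boat would stack the two three-carbon fragments face to face, and it reasoned that this arrangement should cost extra energy. The forecaster pictured unpaired electron density on C8 while both changing sigma bonds are partial. It reasoned that the aryl ring would spread this density out, so that both partial bonds should be pulled in and the barrier should come down somewhat. The forecaster thought that the meta fluorine atoms would weaken this help slightly. The other end of the chain carries no substituent, and the forecaster expected a slightly unsymmetrical saddle point from that. To the forecaster, C6-C7 should be the shorter of the two partial bonds. Because the two ends of the path are the same molecule, the forecaster expected a central transition state.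

The geometry comes first. The optimised saddle point, which carries a single imaginary frequency of 511i cm-1, has C1-C2 measuring 2.17 Å at the transition state. For this new bond, the forecast of 2.15 Å for C1-C2 came out 0.02 Å too short, which counts as a hit. The bond that gives way starts with C6-C7 measuring 1.54 Å at the reactant end of the path, and the saddle point shows C6-C7 measuring 2.16 Å at the transition state. The forecast of 2.05 Å for C6-C7 came out 0.11 Å too short, which counts as a hit.

The energy follows. As a convention for it, barriers are counted from the minimum at the reactant end of the path; unless something else is named they are given in electronic energy, in the gas phase, at ωB97M-V/def2-TZVP//B3LYP-D3(BJ)/def2-SVP. The climb to the boat saddle point comes out as a barrier of 43.8 kcal/mol in electronic energy above the minimum at the reactant end of the path at ωB97M-V/def2-TZVP//B3LYP-D3(BJ)/def2-SVP in the gas phase. On the height of this climb, the blind forecast of 38.0 kcal/mol for the barrier in electronic energy above the minimum at the reactant end of the path at ωB97M-V/def2-TZVP//B3LYP-D3(BJ)/def2-SVP in the gas phase came out 5.8 kcal/mol too low. Across the whole step the calculation finds a 0.1 kcal/mol reaction energy in electronic energy between the minima at the two ends of the path at ωB97M-V/def2-TZVP//B3LYP-D3(BJ)/def2-SVP in the gas phase.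

What remains is the place of the saddle point along the path, and this is read from bond orders. Here by bond order is meant the Wiberg bond order in the IAO basis, by charge the IAO charge, at B3LYP-D3(BJ)/def2-SVP. The two partial sigma bonds show a C1-C2 bond order of 0.43 at the transition state and a C6-C7 bond order of 0.44. In terms of progress, C1-C2 has made 44% of its change in bond order, and C6-C7 has made 55% of its change in bond order. The four remaining bonds of the ring have a C5-C6 bond order of 1.45, a C7-C8 bond order of 1.40 and a C1-C5 bond order of 1.46, with a C8-C2 bond order of 1.41. Along the path the bonds change in one stage, with a synchronicity of 0.88 at the transition state. The two forming and breaking bonds have made 49% of their change in bond order on average at the transition state. As to the position of the saddle point, the blind forecast that the transition state would be central holds: this is a central transition state.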